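`C[N+:3](=[CH2:8])[B-:1](F)(F)[CH2:9]/[CH:6]=[CH:2]/C`

What happens in this step, and how far apart do two kinds of calculation put its barrier?

B1 carries two fluorines and an allyl chain through its methylene carbon C9, N3 carries a methyl group and the methylene carbon C8, and C2, the other end of the chain, carries a methyl group, as drawn in `C[N+:3](=[CH2:8])[B-:1](F)(F)[CH2:9]/[CH:6]=[CH:2]/C>>C[N:3]([CH2:8][C@@H:2](C)[CH:6]=[CH2:9])[B:1](F)F`. As drawn, from left to right, this step is a transfer of the allyl group from boron to the imine carbon within the adduct of an allylborane with an imine, over a ring of six, giving an aminoborane.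

In the reactant, B1 and N3 are bonded to each other, B1 with a formal minus charge and N3 with a formal plus charge. N3 is double-bonded to C8, and C6 is double-bonded to C2 in the trans arrangement. The new carbon-carbon bond C2-C8 forms, and C9-B1 breaks. C2-C6 drops to a single bond, C6-C9 rises to a double bond, and N3-C8 drops to a single bond. At the saddle point, the six atoms B1, N3, C8, C2, C6 and C9 form a ring in the chair shape. In the product, `[CH2:9]=[CH:6][C@H:2](C)[CH2:8][N:3](C)[B:1](F)F`, C2 is a new stereocentre bearing a hydrogen, the methyl group, C8 and a vinyl group made of C6 and C9, and N3 and B1 are free of formal charge.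

Electronic energies in the gas phase, barriers from the reactant at its lowest located minimum; both levels on geometries from B3LYP-D3(BJ)/def2-SVP. This step's barrier reads 5.6 kcal/mol at B3LYP-D3(BJ)/def2-SVP and 8.5 kcal/mol at ωB97M-V/def2-TZVP, a move by +2.9 kcal/mol. The class's own record, 192 steps computed alike: a median move of +3.8 kcal/mol, eight of ten from +2.8 kcal/mol to +4.7 kcal/mol: this step lies inside that span. The barrier at ωB97M-V/def2-TZVP of a next step computed alike is estimated by its barrier at B3LYP-D3(BJ)/def2-SVP with the class's median added, give or take 1.0 kcal/mol: in the class itself that held for eight of ten or more of the steps. This step's own barriers, 5.6 kcal/mol at B3LYP-D3(BJ)/def2-SVP and 8.5 kcal/mol at ωB97M-V/def2-TZVP, differ by 2.9 kcal/mol; the sum with the median is 9.4 kcal/mol, 0.9 kcal/mol the distance left: within the allowance. This step is one of the 192 steps counted.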